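I take the step as drawn: `Cc1ccc(/[N:9]=[CH:2]/[CH:3]=[N+:8]=[N-:5])cc1>>Cc1ccc(-[n:9]2[cH:2][cH:3][n:8][n:5]2)cc1`. N9 carries the methyl-bearing aryl ring and is double-bonded to C2. C3 sits next to C2 and carries the diazo group, with N8 attached to it and N5 at the end. C2 and C3 each hold one hydrogen. I count one new bond: N9-N5 forms. The product has a five-membered ring. As drawn, from left to right, this step is a ring closure of an alpha-diazoimine to a 1,2,3-triazole.

Before any number, I go through what a forecaster made of these structures. The forecaster reasoned that the lone pair on N9 would attack N5. It thought the pi electrons of the chain would simply reorganise into the ring. The forecaster judged that the aryl group would help N9 push electrons into the new bond. Reaching the cyclic geometry should need rotation into a cisoid arrangement and a bending of the diazo unit. The forecaster expected the transition state to keep the conjugation. From this it guessed a figure for the barrier. The diazo group, with its separated charges, should give way to an aromatic ring and a new sigma bond. The forecaster expected that exchange to cost one pi bond. It reasoned that the closure would run strongly downhill, and it guessed a figure for that too.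

Now I fix the terms. Energies are given in electronic energy at ωB97M-V/def2-TZVP//B3LYP-D3(BJ)/def2-SVP in the gas phase, unless something else is named, and a barrier is counted from the minimum at the reactant end of the path. How high is the climb? The calculation gives a barrier of 9.5 kcal/mol in electronic energy above the minimum at the reactant end of the path at ωB97M-V/def2-TZVP//B3LYP-D3(BJ)/def2-SVP in the gas phase. The blind forecast of 12.0 kcal/mol for the barrier in electronic energy above the minimum at the reactant end of the path at ωB97M-V/def2-TZVP//B3LYP-D3(BJ)/def2-SVP in the gas phase was 2.5 kcal/mol too high.

I move on to the kind of energy. Adding the zero-point term, the saddle point stands at a barrier of 9.4 kcal/mol in electronic energy with zero-point energy above the minimum at the reactant end of the path at ωB97M-V/def2-TZVP//B3LYP-D3(BJ)/def2-SVP in the gas phase. Enthalpy comes next, with a barrier of 8.8 kcal/mol in enthalpy above the minimum at the reactant end of the path at ωB97M-V/def2-TZVP//B3LYP-D3(BJ)/def2-SVP in the gas phase. The free energy of activation is the free energy gap between the saddle point and the reactant minimum, the quantity that enters a rate expression. The harmonic treatment yields a barrier of 10.2 kcal/mol in free energy (harmonic, 1 atm) above the minimum at the reactant end of the path at ωB97M-V/def2-TZVP//B3LYP-D3(BJ)/def2-SVP in the gas phase. Moving to the molar standard state, I get a barrier of 10.2 kcal/mol in free energy (harmonic, 1 M) above the minimum at the reactant end of the path at ωB97M-V/def2-TZVP//B3LYP-D3(BJ)/def2-SVP in the gas phase. The low modes get their own treatment in a barrier of 10.0 kcal/mol in free energy (low modes after Grimme, 1 atm) above the minimum at the reactant end of the path at ωB97M-V/def2-TZVP//B3LYP-D3(BJ)/def2-SVP in the gas phase. The molar standard state then leaves a barrier of 10.0 kcal/mol in free energy (low modes after Grimme, 1 M) above the minimum at the reactant end of the path at ωB97M-V/def2-TZVP//B3LYP-D3(BJ)/def2-SVP in the gas phase.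

Now I keep the geometries and change the level. The barrier in electronic energy above the minimum at the reactant end of the path in the gas phase, always with the saddle point and the minima on both sides as optimised at B3LYP-D3(BJ)/def2-SVP, comes to 7.2 kcal/mol at B3LYP-D3(BJ)/def2-SVP, 7.8 kcal/mol at B3LYP/6-31G(d), 8.5 kcal/mol at B3LYP-D3(BJ)/def2-TZVP and 9.5 kcal/mol at ωB97M-V/def2-TZVP. Against the geometry's own level, going from B3LYP-D3(BJ)/def2-SVP to B3LYP/6-31G(d)//B3LYP-D3(BJ)/def2-SVP, in electronic energy in the gas phase, moves the barrier, counted from the minimum at the reactant end of the path, by 0.6 kcal/mol, which counts as about the same. I also note that going from B3LYP-D3(BJ)/def2-SVP to B3LYP-D3(BJ)/def2-TZVP//B3LYP-D3(BJ)/def2-SVP, in electronic energy in the gas phase, raises the barrier, counted from the minimum at the reactant end of the path, by 1.3 kcal/mol.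

Solvent models come last: going from the gas phase to a conductor-like polarizable continuum model of acetonitrile at B3LYP-D3(BJ)/def2-SVP, in electronic energy, moves the barrier, counted from the minimum at the reactant end of the path, by 0.8 kcal/mol, which counts as about the same, and going from the gas phase to the SMD (solvation model based on density) continuum model of acetonitrile at B3LYP-D3(BJ)/def2-SVP, in electronic energy, moves the barrier, counted from the minimum at the reactant end of the path, by 0.2 kcal/mol, which counts as about the same. I take the remaining pair the same way: going from the gas phase to a conductor-like polarizable continuum model of toluene at B3LYP-D3(BJ)/def2-SVP, in electronic energy, moves the barrier, counted from the minimum at the reactant end of the path, by 0.5 kcal/mol, which counts as about the same, and going from the gas phase to the SMD (solvation model based on density) continuum model of toluene at B3LYP-D3(BJ)/def2-SVP, in electronic energy, moves the barrier, counted from the minimum at the reactant end of the path, by 0.3 kcal/mol, which counts as about the same.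

That leaves the far end of the path, the triazole. The closure has a reaction energy of -23.7 kcal/mol in electronic energy between the minima at the two ends of the path at ωB97M-V/def2-TZVP//B3LYP-D3(BJ)/def2-SVP in the gas phase. The geometry's own level shows a reaction energy of -18.8 kcal/mol in electronic energy between the minima at the two ends of the path at B3LYP-D3(BJ)/def2-SVP in the gas phase. The blind forecast of -40.0 kcal/mol for the reaction energy in electronic energy between the minima at the two ends of the path at ωB97M-V/def2-TZVP//B3LYP-D3(BJ)/def2-SVP in the gas phase was 16.3 kcal/mol too low.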